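I read a computed barrier the way I read a yield: the drawing comes first, then the conditions behind the figure. The drawing here is `CC/[CH:1]=[CH:4]\[CH2:7][B:9](C)C>>CC[C@@H:1]([CH:4]=[CH2:7])[B:9](C)C`. On the left, boron B9 carries two methyl groups and sits on the methylene carbon C7. C7 is joined to C4, and C4 is double-bonded to C1. C1 carries a hydrogen and an ethyl group, while C7 has only hydrogens beside its bonds to B9 and C4. So the two ends of the three-carbon unit differ as drawn: one bears the ethyl group, and the other bears boron.

On the right, boron has moved to the carbon with the ethyl group, and C7 has become a bare methylene end. B9-C1 forms and B9-C7 breaks. C7-C4 rises to a double bond, and C4-C1 drops to a single bond. The methyl groups on boron and the ethyl group on carbon stay as they were.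

As drawn, from left to right, this step is a 1,3-borotropic shift of an allylboron compound.

How high is the saddle point between these two structures? From which point is that height counted? How far does the figure move when the method changes on the same geometries, and what happens when a solvent model comes in?

I need the terms of the count before any figure means anything to me. What follows is electronic energy at ωB97M-V/def2-TZVP on geometries from B3LYP-D3(BJ)/def2-SVP in the gas phase wherever nothing else is named, with each barrier counted from the reactant at its lowest located minimum. The calculation gives the step a 14.3 kcal/mol barrier in electronic energy above the reactant at its lowest located minimum at ωB97M-V/def2-TZVP//B3LYP-D3(BJ)/def2-SVP in the gas phase.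

The minimum at the reactant end of the path is a starting point of its own. Counted from there, the step has a 14.3 kcal/mol barrier in electronic energy above the minimum at the reactant end of the path at ωB97M-V/def2-TZVP//B3LYP-D3(BJ)/def2-SVP in the gas phase.

Now I keep the structures and change the method. On the geometries optimised at B3LYP-D3(BJ)/def2-SVP, the saddle point's and those of the minima on both sides, the barrier in electronic energy above the reactant at its lowest located minimum in the gas phase comes to 16.9 kcal/mol at B3LYP-D3(BJ)/def2-SVP, 11.3 kcal/mol at PBE0-D3(BJ)/def2-SVP, 12.6 kcal/mol at PBE0-D3(BJ)/def2-TZVP, 15.9 kcal/mol at ωB97X-D/6-311+G(d,p) and 14.3 kcal/mol at ωB97M-V/def2-TZVP.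

The first of those figures serves as the reference for three comparisons. Going from B3LYP-D3(BJ)/def2-SVP to PBE0-D3(BJ)/def2-SVP//B3LYP-D3(BJ)/def2-SVP, in electronic energy in the gas phase, lowers the barrier, counted from the reactant at its lowest located minimum, by 5.6 kcal/mol. The second comparison keeps the same family of method with a bigger basis: going from B3LYP-D3(BJ)/def2-SVP to PBE0-D3(BJ)/def2-TZVP//B3LYP-D3(BJ)/def2-SVP, in electronic energy in the gas phase, lowers the barrier, counted from the reactant at its lowest located minimum, by 4.3 kcal/mol. For the third, going from B3LYP-D3(BJ)/def2-SVP to ωB97X-D/6-311+G(d,p)//B3LYP-D3(BJ)/def2-SVP, in electronic energy in the gas phase, moves the barrier, counted from the reactant at its lowest located minimum, by 1.0 kcal/mol, which counts as about the same.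

Solvent comes last, and each of the two solvents gets two models. For the first solvent, going from the gas phase to a conductor-like polarizable continuum model of acetonitrile at B3LYP-D3(BJ)/def2-SVP, in electronic energy, moves the barrier, counted from the reactant at its lowest located minimum, by 0.5 kcal/mol, which counts as about the same. With its second model, going from the gas phase to the SMD (solvation model based on density) continuum model of acetonitrile at B3LYP-D3(BJ)/def2-SVP, in electronic energy, moves the barrier, counted from the reactant at its lowest located minimum, by 0.4 kcal/mol, which counts as about the same. The other solvent gets the same treatment. Here, going from the gas phase to a conductor-like polarizable continuum model of toluene at B3LYP-D3(BJ)/def2-SVP, in electronic energy, moves the barrier, counted from the reactant at its lowest located minimum, by 0.3 kcal/mol, which counts as about the same. With its second model, going from the gas phase to the SMD (solvation model based on density) continuum model of toluene at B3LYP-D3(BJ)/def2-SVP, in electronic energy, moves the barrier, counted from the reactant at its lowest located minimum, by 0.1 kcal/mol, which counts as about the same.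

Where does the step lead? The shift has a reaction energy in electronic energy between the minima at the two ends of the path at B3LYP-D3(BJ)/def2-SVP in the gas phase that comes to 3.0 kcal/mol. It also has a reaction energy in electronic energy between the minima at the two ends of the path at ωB97M-V/def2-TZVP//B3LYP-D3(BJ)/def2-SVP in the gas phase that comes to 2.5 kcal/mol.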